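The groups at the reacting atoms can be read off the reaction as drawn: `C=[C:7]1[O:6][C:1](=O)[C@:2]1(C)C(=O)C(F)(F)F>>C=[C:7]=[C:2](C)C(=O)C(F)(F)F.O=[C:1]=[O:6]`. The step drawn here, read from left to right, is a loss of carbon dioxide from a 4-alkylidene beta-lactone to an allene.

What does the reactant carry at these atoms? Its ring has four members, C1, C2, C7 and O6, each joined to the next, with O6 closing back to C1. C1 is a carbonyl carbon, with a doubly bonded oxygen outside the ring. C2 is a quaternary carbon: besides its ring bonds to C1 and C7, it bears a methyl group and a ketone carbonyl group that ends in a trifluoromethyl group. C7 bears a methylene end through a double bond outside the ring.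

Which bonds change? Two bonds break, C2-C1 and O6-C7, and these are opposite edges of the ring. C2-C7 rises to a double bond, and C1-O6 rises to a double bond.

What is new in the products? C7 now bears two double bonds, one to C2 and one to its methylene end, and this is the allene. C1 now bears two doubly bonded oxygens, O6 among them, and leaves as carbon dioxide.

Counted from the reactant at its lowest located minimum: electronic energies, gas phase, geometries from B3LYP-D3(BJ)/def2-SVP throughout. Between B3LYP-D3(BJ)/def2-SVP and ωB97M-V/def2-TZVP this step's barrier moves by +3.9 kcal/mol: from 40.6 kcal/mol to 44.5 kcal/mol. Of its class 60 steps are computed alike: for them that move has a median of +3.9 kcal/mol, and eight of ten lie between +3.3 kcal/mol and +4.5 kcal/mol: this step lies inside that span. An estimate for a next step of the class computed alike: its barrier at B3LYP-D3(BJ)/def2-SVP and the class's median on top, 0.6 kcal/mol either way, for the barrier at ωB97M-V/def2-TZVP; eight of ten or more of the counted steps bear that out. This step's own barriers, 40.6 kcal/mol at B3LYP-D3(BJ)/def2-SVP and 44.5 kcal/mol at ωB97M-V/def2-TZVP, differ by 3.9 kcal/mol; the class's median added gives a sum of 44.5 kcal/mol, 0.0 kcal/mol away: within the allowance. This step belongs to the 60 steps counted.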